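As drawn, one molecule has an aldehyde group and a vinyl group joined by a single bond, and the other has a central carbon between two methyl groups: `C=[CH:6][CH:8]=O.C[CH2:1]C>>C[CH:1](C)[CH:8]=O.C=[CH2:6]`. The steps classed with this one are steps that start from two molecules, taken from a public data set and computed anew; they share one pattern of bonds with it: a carbon-carbon bond forms, a carbon-hydrogen bond forms, a carbon-carbon bond breaks and a carbon-hydrogen bond breaks. The class takes in which changing bonds share an atom and leaves out all else in a structure; in size the members go up to 10 non-hydrogen atoms. The aldehyde-bearing molecule is acrolein. Its aldehyde carbon, C8, carries a doubly bonded oxygen and one hydrogen. Its neighbour, C6, is an alkene carbon that carries one hydrogen and a double bond to a methylene end. The other molecule is propane, and C1 is its central carbon, carrying two methyl groups and two hydrogens, one of which is H1. Two bonds break in this step. C8-C6 breaks, parting the aldehyde group from the alkene carbon, and C1-H1 breaks, parting H1 from propane. Two bonds form in the same step. C1-C8 forms between the central carbon of propane and the aldehyde carbon, and H1-C6 forms on the alkene carbon. At the saddle point the reacting atoms C1, H1, C6 and C8 form a ring of four atoms. In the product isobutyraldehyde, C1 bears the aldehyde group beside its two methyl groups and its remaining hydrogen. In the product ethene, C6 bears the former H1 where the aldehyde group stood. Electronic energies in the gas phase, barriers from the separated molecules; both levels on geometries from B3LYP-D3(BJ)/def2-SVP. The barrier of this step: 81.0 kcal/mol at B3LYP-D3(BJ)/def2-SVP; 83.3 kcal/mol at ωB97M-V/def2-TZVP; the move, +2.3 kcal/mol. Among the 86 steps of its class computed alike the median move is +5.7 kcal/mol; between +4.0 kcal/mol and +8.3 kcal/mol lie eight of ten: this step lies under the lower end of that span. For a next step of this class computed alike, add the class's median to its barrier at B3LYP-D3(BJ)/def2-SVP and allow 2.6 kcal/mol either way for the barrier at ωB97M-V/def2-TZVP: in the class itself that held for eight of ten or more of the steps. With nothing added this step's barriers at B3LYP-D3(BJ)/def2-SVP and at ωB97M-V/def2-TZVP lie 2.3 kcal/mol apart; with the median added the sum reads 86.7 kcal/mol and misses by 3.4 kcal/mol: outside the allowance; for this one step adding the median widens the miss. This step belongs to the 86 steps counted.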